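`CC(C)[C:4]#[N+:1][O-:7].C[C:9]#[C:5]Br>>CC(C)[c:4]1[n:1][o:7][c:5](Br)[c:9]1C`

`Fc1cccc([C:4]#[N+:1][O-:7])c1.C[C:9]#[C:5]Br>>C[c:9]1[c:4](-c2cccc(F)c2)[n:1][o:7][c:5]1Br`

As drawn, from left to right, either reaction is a 1,3-dipolar cycloaddition of a nitrile oxide to an alkyne.

Same in both: the alkyne partner, a bromopropyne with a methyl group on C9, a bromine on C5, and a triple bond between C9 and C5. Same too: the reacting part of the other molecule, a nitrile oxide, where C4 is triple-bonded to N1, N1 carries the formal positive charge, and O7, bonded to N1, carries the formal negative charge. Bonds, for both reactions: two form in the same step, C4-C9 and O7-C5, and no bond breaks. C4-N1 and C9-C5, triple in the reactants, end up as ring bonds of the product.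

The one change sits on C4. The isopropyl member has an isopropyl group there, attached through the carbon that carries its two methyl groups. The 3-fluorophenyl member has a benzene ring there, with the fluorine meta to the ring carbon attached to C4. So the varied group stands directly on a reacting atom, one that gains a bond. Products: two isoxazoles, each a five-membered ring running C4, N1, O7, C5, C9, with the varied group on C4, methyl on C9 and bromine on C5.

Electronic energy and the gas phase apply to every barrier here; a barrier means, for both members, the height above the separated molecules; gaps of 1.0 kcal/mol or less are left uncalled; the energies at both levels rest on the geometries optimised at B3LYP-D3(BJ)/def2-SVP. At B3LYP/def2-SVP the barrier is 20.8 kcal/mol for the isopropyl member and 21.9 kcal/mol for the 3-fluorophenyl member: the isopropyl member has the lower barrier, by 1.1 kcal/mol. The isopropyl member's barrier stands at 13.9 kcal/mol and the 3-fluorophenyl member's at 14.5 kcal/mol at B3LYP-D3(BJ)/def2-SVP; the gap, 0.6 kcal/mol, is too close to call. Going from B3LYP/def2-SVP to B3LYP-D3(BJ)/def2-SVP, the barrier of the isopropyl member moves by -6.9 kcal/mol, that of the 3-fluorophenyl member by -7.4 kcal/mol; the gap, the 3-fluorophenyl member's barrier less the isopropyl member's, goes from +1.1 kcal/mol to +0.6 kcal/mol: a move of 0.5 kcal/mol. Among 101 counted pairs that 82 reactions of the class form, a gap moves by 0.5 kcal/mol in the median where a barrier moves by 6.1 kcal/mol (sizes alone), and by 1.0 kcal/mol or less in eight pairs of ten; 51 of the pairs have a gap that is called at B3LYP/def2-SVP: at B3LYP-D3(BJ)/def2-SVP the order is kept in 40 of these, turned round in none and too close to call in 11; this pair is one of those counted. Should a further pair of this class come up, take the gap at B3LYP/def2-SVP as the estimate of the gap at B3LYP-D3(BJ)/def2-SVP, usually to within 1.0 kcal/mol; a single barrier is another matter: its median move, 6.1 kcal/mol, is at least twice the gap's, 0.5 kcal/mol; how true either level is lies outside these numbers. Worked on this pair: a move of 0.5 kcal/mol, within the allowance of 1.0 kcal/mol; the pair's order, called at B3LYP/def2-SVP, comes too close to call at B3LYP-D3(BJ)/def2-SVP.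

How often such an estimate holds was counted on some computed cases of the class; for further cases it may hold less often.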